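`C=[C:7](N)[NH2:6].C=[CH:4]N`

How high is the barrier of this step, and what margin do I keep on a further step like it?

The ring of atoms in which the bonds change has four atoms at the saddle point, C4, C7, N6 and H4, in the reaction `C=[C:7](N)[NH2:6].C=[CH:4]N>>C=[C:4](N)[C:7](=C)N.[NH3:6]`. A carbon-carbon bond forms, a hydrogen-nitrogen bond forms, a carbon-hydrogen bond breaks and a carbon-nitrogen bond breaks: this pattern the step shares with the other members of its class, steps that start from two molecules, all from a public data set, all recomputed at one level. The class takes in which changing bonds share an atom and leaves out all else in a structure; in size the members go up to 10 non-hydrogen atoms.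

One reactant, `C=[C:7](N)[NH2:6]`, is an ethene with two amino groups on the same carbon. That carbon is C7, and it bears N6, the second amino group and a double bond to a methylene end; N6 carries two hydrogens. The other reactant, `C=[CH:4]N`, is an ethene with a single amino group. Its carbon C4 bears that amino group, a double bond to a methylene end, and H4. Two bonds break: C4-H4 and C7-N6. Two bonds form: C7-C4 and N6-H4. New in the diene `C=[C:4](N)[C:7](=C)N` is C7-C4, and C4 and C7 now each bear one amino group, one double bond and each other. N6 now bears three hydrogens, in the ammonia `N`.

Both barriers count from the separated molecules, at B3LYP-D3(BJ)/def2-SVP in the gas phase, with geometries and harmonic frequencies of that level; in this class two molecules meet at the saddle point. At absolute zero the vibrations still hold energy, the zero-point energy; its change up to the saddle point corrects the electronic barrier. This step's barrier goes from 72.0 kcal/mol in electronic energy to 70.6 kcal/mol with zero-point energy: by -1.4 kcal/mol. 130 steps of the class are counted: their median correction is -1.6 kcal/mol, and four of five run from -2.6 kcal/mol to -0.4 kcal/mol; this step's correction lies inside that range. The rule to carry over: electronic barrier less 1.6 kcal/mol gives the barrier with zero-point energy, within 1.2 kcal/mol for at least four in five counted steps. Here: 72.0 kcal/mol less 1.6 kcal/mol leaves 70.4 kcal/mol, against 70.6 kcal/mol computed: 0.2 kcal/mol apart, inside the margin.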